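Let's start with one pair of molecules, `[N-:8]=[N+:5]=[O:4]` and `C/[CH:1]=[CH:3]/C1CCC1`, and a fork in the road. One molecule is a chain of three atoms: N8 at one end, O4 at the other, and N5 in the middle. As drawn, N5 carries a positive formal charge and N8 a negative one. The other molecule is an alkene with a trans double bond between C1 and C3. C1 carries a methyl group, and C3 carries a cyclobutyl group, a ring of four carbons.

What differs between the two paths? Only the pairing of the ends. Each end of the chain must find a carbon of the double bond, and you can match them in two ways.

Path 2 is drawn as `[N-:8]=[N+:5]=[O:4].C/[CH:1]=[CH:3]/C1CCC1>>C[C@@H:1]1[N:8]=[N:5][O:4][C@H:3]1C1CCC1`. You can see that O4-C3 forms and N8-C1 forms. Oxygen goes to the carbon with the cyclobutyl group, and the end nitrogen goes to the carbon with the methyl group.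

Path 1 is drawn as `[N-:8]=[N+:5]=[O:4].C/[CH:1]=[CH:3]/C1CCC1>>C[C@@H:1]1[O:4][N:5]=[N:8][C@H:3]1C1CCC1`. Now O4-C1 forms and N8-C3 forms, the opposite pairing. Each product is a ring of five atoms, holding C1, C3, O4, N5 and N8. In each product, the old carbon-carbon double bond drops to a single bond, and O4-N5 drops to a single bond too.

That leaves you with two open questions. How far have the new bonds come at each transition state? And how high is each barrier?

Take the geometry of path 2 to begin with. Its optimised saddle point has O4-C3 at 2.12 Å and N8-C1 at 2.01 Å at the transition state of path 2. Now swap the pairing, and the saddle point of path 1 has O4-C1 at 2.10 Å and N8-C3 at 2.02 Å at the transition state of path 1. Notice what you are reading: the oxygen distance belongs to C3 in one structure and to C1 in the other.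

How do you put progress into numbers? You compare bond orders, and the bond orders are of Wiberg's kind, in the IAO basis, at B3LYP-D3(BJ)/def2-SVP. Set side by side, the two paths are about the same in the mean share of their change in bond order that the two forming bonds have made and the synchronicity, all at the transition state. And where do the saddle points stand along their paths? The calculation says that the transition state is early in both paths.

Now for the heights. Unless something else is named, an energy here is an electronic energy at ωB97M-V/def2-TZVP on geometries from B3LYP-D3(BJ)/def2-SVP in the gas phase and a barrier is counted from the separated molecules. In the calculation, the barrier in electronic energy above the separated molecules at ωB97M-V/def2-TZVP//B3LYP-D3(BJ)/def2-SVP in the gas phase on path 2, 27.7 kcal/mol, and that on path 1, 27.9 kcal/mol, are about the same. What does that look like as a gap? The barrier in electronic energy above the separated molecules at ωB97M-V/def2-TZVP//B3LYP-D3(BJ)/def2-SVP in the gas phase of path 1 and that of path 2 lie 0.2 kcal/mol apart, which counts as about the same.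

Can you pick a path, then? Path 2 and path 1 lie too close to name a winner.

What about the products? As drawn, the two rings differ in one respect: the ring oxygen is bonded to the carbon with the cyclobutyl group in one, and to the carbon with the methyl group in the other. For these two rings, the reaction energy in electronic energy between the separate, relaxed molecules of the two sides at ωB97M-V/def2-TZVP//B3LYP-D3(BJ)/def2-SVP in the gas phase on path 2, -15.0 kcal/mol, and that on path 1, -14.7 kcal/mol, are about the same.

Now put the barrier question to the method that produced the geometries, where the barrier in electronic energy above the separated molecules at B3LYP-D3(BJ)/def2-SVP in the gas phase on path 2, 22.3 kcal/mol, and that on path 1, 22.5 kcal/mol, are about the same.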